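In the ylide `C/[N+:3]([CH2-:5])=[CH:8]/C#N` the carbon C8 bears a cyano group, the other end C5 is a bare methylene carrying the formal negative charge, and the nitrogen N3 between them carries a methyl group and the formal positive charge. In the alkene `CN(C)[CH:7]=[CH2:1]` the carbon C7 bears a dimethylamino group, and C1 is an unsubstituted methylene end. The bonds C8-C7 and C5-C1 form, so a ring closes, and the double bonds C7-C1 and N3-C8 drop to single bonds. The product `CN(C)[C@@H]1CCN(C)[C@@H]1C#N` is a five-membered ring of four carbons and one nitrogen in which the cyano and dimethylamino groups sit on neighbouring carbons. The saddle point located for this step has the exo shape.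

The forecaster reasoned that the amino group makes the alkene electron-rich and that the ylide is electron-rich as well. It reasoned that a single cyano group would do only a little to open an attractive pairing between the two partners. The barrier was therefore expected to lie in the middle range for cycloadditions of this kind. For the reaction energy the forecaster argued that the exchange of two pi bonds for two sigma bonds should release much energy. It thought that the loss of the ylide's delocalization would take some of this back.

For the energies a convention is needed: what follows is electronic energy at ωB97M-V/def2-TZVP on geometries from B3LYP-D3(BJ)/def2-SVP in the gas phase wherever nothing else is named, with each barrier counted from the separated molecules. The climb to the saddle point is a barrier in electronic energy above the separated molecules at ωB97M-V/def2-TZVP//B3LYP-D3(BJ)/def2-SVP in the gas phase that comes to 2.0 kcal/mol. On this quantity, the blind forecast of 15.0 kcal/mol for the barrier in electronic energy above the separated molecules at ωB97M-V/def2-TZVP//B3LYP-D3(BJ)/def2-SVP in the gas phase came out 13.0 kcal/mol too high. The ring closure has a reaction energy in electronic energy between the separate, relaxed molecules of the two sides at ωB97M-V/def2-TZVP//B3LYP-D3(BJ)/def2-SVP in the gas phase that comes to -56.7 kcal/mol. The blind forecast of -45.0 kcal/mol for the reaction energy in electronic energy between the separate, relaxed molecules of the two sides at ωB97M-V/def2-TZVP//B3LYP-D3(BJ)/def2-SVP in the gas phase came out 11.7 kcal/mol too high.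

From where else can the count begin? The same saddle point also has a barrier in electronic energy above the complex of the two partners at ωB97M-V/def2-TZVP//B3LYP-D3(BJ)/def2-SVP in the gas phase that comes to 8.8 kcal/mol. At the geometry's own level, counted from the complex of the two partners the barrier in electronic energy at B3LYP-D3(BJ)/def2-SVP in the gas phase is 9.3 kcal/mol higher than counted from the separated molecules. Keep basis-set superposition in mind: with a double-zeta basis, partners that sit close use each other's basis functions, so the complex and the saddle point both come out a few kcal/mol too low relative to the separated molecules.

The level of theory is the remaining variable: with the saddle point and the minima on both sides kept as optimised at B3LYP-D3(BJ)/def2-SVP, the barrier in electronic energy above the separated molecules in the gas phase comes to -3.7 kcal/mol at B3LYP-D3(BJ)/def2-SVP, -1.3 kcal/mol at PBE0-D3(BJ)/def2-TZVP, -1.0 kcal/mol at ωB97X-D/def2-SVP and 2.0 kcal/mol at ωB97M-V/def2-TZVP. Against the geometry's own level, going from B3LYP-D3(BJ)/def2-SVP to PBE0-D3(BJ)/def2-TZVP//B3LYP-D3(BJ)/def2-SVP, in electronic energy in the gas phase, raises the barrier, counted from the separated molecules, by 2.4 kcal/mol. In the same way, going from B3LYP-D3(BJ)/def2-SVP to ωB97X-D/def2-SVP//B3LYP-D3(BJ)/def2-SVP, in electronic energy in the gas phase, raises the barrier, counted from the separated molecules, by 2.6 kcal/mol.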